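`Brc1ccc(/[CH:1]=[CH:5]\[CH2:9][SiH3:6])cc1`

Si6-C1 has to form and Si6-C9 has to break in `Brc1ccc(/[CH:1]=[CH:5]\[CH2:9][SiH3:6])cc1>>Brc1ccc([C@H:1]([SiH3:6])[CH:5]=[CH2:9])cc1`. The step drawn here, read from left to right, is a 1,3-silyl shift of an allylsilane.

Read the drawing the way you would read any scheme. On the left, silicon sits on the methylene carbon C9, C9 is joined to C5, and C5 carries a double bond to C1, which holds the bromine-bearing ring. On the right, silicon sits on C1, right next to that ring, and C5 and C9 make up a terminal alkene. C5-C1 drops to a single bond and C9-C5 rises to a double bond. The three carbons C1, C5 and C9 stay linked in the same sequence on both sides, so the silyl group has moved from one end of that chain to the other. In the product, C1 carries four different groups: the ring, silicon, hydrogen and C5. The bromine and its ring look the same on both sides.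

A drawing gives only the start and the finish. It tells a chemist planning with this molecule nothing about the height of the path or the timing of the two silicon bonds, and those are the open matters here.

For the numbers, what follows is electronic energy at B3LYP-D3(BJ)/def2-SVP in the gas phase wherever nothing else is named, with each barrier counted from the minimum at the reactant end of the path. Bond orders are Wiberg bond orders in the IAO basis and charges are IAO charges.

Take the distances from Si6 to C1 and to C9 as the gauge. 2% into the stretch of the path in which the bonds change, the electronic energy at B3LYP-D3(BJ)/def2-SVP in the gas phase stands at 17.4 kcal/mol above the minimum at the reactant end of the path; Si6-C1 is 2.82 Å long (bond order 0.04), Si6-C9 is 1.95 Å long (0.82).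

Where does the transition state lie? The transition state lies at 45% of the stretch of the path in which the bonds change.

How high is the top of the path? The climb comes out as a 47.2 kcal/mol barrier in electronic energy above the minimum at the reactant end of the path at B3LYP-D3(BJ)/def2-SVP in the gas phase. Beside it stands a 47.7 kcal/mol barrier in electronic energy above the minimum at the reactant end of the path at ωB97M-V/def2-TZVP//B3LYP-D3(BJ)/def2-SVP in the gas phase.

What do the two silicon bonds look like at the top? 45% into the stretch of the path in which the bonds change, the electronic energy at B3LYP-D3(BJ)/def2-SVP in the gas phase stands at 47.2 kcal/mol above the minimum at the reactant end of the path; Si6-C1 is 2.40 Å long (bond order 0.21), Si6-C9 is 2.42 Å long (0.21).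

How far have the bond changes come there? Judged by how far the bond changes have come at the transition state, 49% on average (under 40% early, over 60% late), the transition state is central; the per cent of the stretch says where it lies on the way, which is another measure.

Do Si6-C1 and Si6-C9 change together, or one after the other? Along the path Si6-C1 lags behind Si6-C9. Si6-C9 is half changed at 31% of the stretch of the path in which the bonds change, and Si6-C1 is half changed at 60% of that stretch.

Back to Si6 and its distances to C1 and C9. 75% into the stretch of the path in which the bonds change, the electronic energy at B3LYP-D3(BJ)/def2-SVP in the gas phase stands at 32.0 kcal/mol above the minimum at the reactant end of the path; Si6-C1 is 2.08 Å long (bond order 0.68), Si6-C9 is 2.71 Å long (0.06). The point at 75% of that stretch is not the path's end: its energy stands 27.8 kcal/mol above the minimum at the product end of the path. The calculation gives a reaction energy of 4.2 kcal/mol in electronic energy between the minima at the two ends of the path at B3LYP-D3(BJ)/def2-SVP in the gas phase.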